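How far does the barrier of this isocyanide's rearrangement depend on the kind of energy a paper quotes, and what margin do I keep for a further reaction of the same class?

Start with the drawing: `CC(C)Cc1cccc[c:4]1[N+:5]#[C-:7]>>CC(C)Cc1cccc[c:4]1[C:7]#[N:5]`.

The step drawn here, read from left to right, is a rearrangement of an isocyanide to a nitrile.

Look at what sits on and next to the reacting atoms. The reactant is built on a benzene ring of six carbons, and two neighbouring ring carbons carry its two substituents. One of these substituents is an isobutyl group: a methylene carbon joined to the ring, then a carbon bearing two methyl groups and one hydrogen. The other is the isocyano group, and the ring carbon that holds it is C4. One ring neighbour of C4 therefore bears the isobutyl group through its methylene carbon, and the other ring neighbour bears a hydrogen.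

Now the isocyano group itself. N5 is bonded to two atoms, C4 and C7, and it carries a formal plus charge. C7 stands at the end of the group, is bonded to N5 alone, and carries a formal minus charge. The drawing links the two atoms of the group by a triple bond.

Two bonds change, and both involve C4. C4-N5 breaks and C4-C7 forms. The isobutyl group and the ring hydrogens keep their connections, and the two atoms of the group stay triply bonded as drawn.

What is new in the product is the C4-C7 bond: C4 now bears C7, C7 bears the ring carbon and N5, and N5 is the end atom of a cyano group, with both formal charges gone.

Counted from the reactant at its lowest located minimum; in this class one molecule passes through the saddle point; all at B3LYP-D3(BJ)/def2-SVP, geometries and harmonic frequencies too, as an ideal gas at 298.15 K and 1 atm.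

A Gibbs free energy of activation adds to the electronic barrier the changes in zero-point energy, thermal enthalpy and, times minus the temperature, entropy.

A correction of -1.4 kcal/mol leads from 42.1 kcal/mol in electronic energy to 40.7 kcal/mol in free energy.

192 reactions of the class are counted: their median correction is -1.5 kcal/mol, and four of five run from -1.9 kcal/mol to -1.3 kcal/mol; here it lies inside that range.

Taking 1.5 kcal/mol off the electronic barrier of each of these reactions gave the one in free energy to within 0.4 kcal/mol in at least four cases in five: the margin to keep.

What the median correction gives here, 40.6 kcal/mol, misses the computed 40.7 kcal/mol by 0.1 kcal/mol: inside the margin.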